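Given only the drawing `[NH2+:2]([C@:6]([O-:7])(c1n(c(nc1C)-c1cc(C#N)ccc1)OCc1ccc(C#N)cc1)OC)CCC.c1[nH:10][c:3](ccc1)=[O:8]>>c1(n(c(nc1C)-c1cc(ccc1)C#N)OCc1ccc(cc1)C#N)[C@:6](OC)([NH:2]CCC)[OH:7].[n:10]1cccc[c:3]1[OH:8]`, the forecaster thought of the pyridone as a shuttle working at both ends. What happens here is a proton relay by way of 2-pyridone that turns a zwitterionic tetrahedral adduct into the neutral form. On the left, C6 of the substrate carries the positive N2, with H2 on it, and the negative O7; the pyridone has H10 on N10 and O8 on C3. On the right, the former H10 sits on O7 and the former H2 sits on O8, so O7-H10 and H2-O8 form, and N2-H2 and N10-H10 break.

The forecaster reasoned that separated charges on neighbouring centres are very unfavourable in the gas phase. The forecaster expected the cancelling of those charges to make the step strongly downhill even after paying for the hydroxy tautomer of the pyridone, mistaking it for the less favoured form when in the gas phase it is slightly the more stable one. In the forecaster's view the barrier should follow from that drive and from short distances between the atoms trading protons.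

For the geometry, the forecaster reasoned that the alkoxide O7 would be the strongest driving partner and should pull hard on H10. The forecaster pictured H10 near the midpoint between N10 and O7 or somewhat past it. H2 was thought to stay mainly on N2. The forecaster assumed that the ammonium only becomes fully activated once the pyridone has developed anionic character. H2-O8 should then be a longer contact than O7-H10.

A neural network potential named OrbMol v2 supplied the coordinates and energies. The zero is the reactant-side minimum, in gas-phase electronic energy; at the reactant end the molecules lie together as a single complex. For the step overall the computation finds a reaction energy of -4.3 kcal/mol between the minima at either end, where the products remain together as one complex. For the climb itself there is a 4.0 kcal/mol barrier, and the blind guess of 2.5 kcal/mol for the barrier proved 1.5 kcal/mol too low. The barrier is counted from one conformer and arrangement of the partners, and a lower one is not ruled out.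

Now the geometry, beginning with the two outer pictures. The two hydrogens sit on nitrogen in the reactants, with N2-H2 of length 1.04 Å at the path's reactant end and N10-H10 at 1.05 Å at the reactant end. On the other side they sit on oxygen, with O7-H10 measuring 0.99 Å at the product end of the path and H2-O8 at 1.00 Å at the path's end.

Next comes the saddle point, and the two bonds that break. N2-H2 in the transition state, 1.12 Å, is shorter than N10-H10, 1.32 Å. GFN2-xTB gave the bond orders, of Wiberg's kind. The same two bonds show an N2-H2 bond order of 0.67 in the transition structure and an N10-H10 bond order of 0.38. The two bonds that form show an O7-H10 bond order of 0.48 and an H2-O8 bond order of 0.22. Around C6 the saddle point has a C6-O7 bond order of 1.14 and a C6-N2 bond order of 0.81. In the pyridone ring the figure for the carbonyl bond is an O8-C3 bond order of 1.37.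

That leaves the distances of the two forming bonds. On the substrate's oxygen the saddle point has an O7-H10 distance of 1.17 Å in the transition structure, and the forecast of 1.20 Å for O7-H10 lay 0.03 Å too long. On the pyridone's oxygen it has H2-O8 at 1.45 Å in the transition structure, and the forecast of 1.45 Å for H2-O8 turned out right to the printed digit. The potential stands in for ωB97M-V/def2-TZVPD. A correction fitted to DFT on like steps lowered the energy of the saddle point by three tenths of a kcal/mol. Zero-point energy is missing from the electronic energies, while a hydrogen moves in this step.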